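Let us begin with what the forecaster could see: the structures, the bonds that change, the level and the medium. It could see no number of the calculation. We write the step on the board as it was given: `c1nn(-c2ccccc2)c([c:6]1[O-:9])Cl.c1cc(F)ccc1[CH2:8][Br:4]>>Clc1[c:6](cnn1-c1ccccc1)[O:9][CH2:8]c1ccc(F)cc1.[Br-:4]`. The drawing shows a halide displacement at carbon by an aryloxide.

Let us read the drawing slowly. In the substrate, O9 carries the negative charge and is bonded to C6 of a five-membered ring with two nitrogens. One nitrogen bears a phenyl group, and the carbon next to C6 bears chlorine. In the fluorobenzyl bromide, C8 is a methylene carbon bonded to Br4 and to a ring that carries fluorine para to it. O9-C8 forms and C8-Br4 breaks.

The forecaster pictured O9 attacking C8 from behind the bond to Br4. It reasoned that the charge on O9 would spread into the ring, which would make the oxygen a moderate nucleophile. The forecaster argued that the benzylic carbon should help, since the ring could stabilise the transition state through conjugation. It reasoned that bromide should be the much more stable anion, and that a strong carbon-oxygen bond should make the step exothermic. It reasoned that such a step should give a somewhat early transition state, while the benzylic carbon should favour a loose geometry. The forecaster expected C8-Br4 to be stretched and O9-C8 to be long at the transition state, and it guessed a value for each. It also guessed a single value for the barrier.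

Now we turn to the calculation. OrbMol v2 (a neural network potential) yielded the energies and coordinates. Barriers count from the complex of both partners, in gas-phase electronic energy, where nothing else is named.

How large is the barrier? In the calculation this step has a 10.4 kcal/mol barrier, and the blind guess of 12.0 kcal/mol for the barrier was 1.6 kcal/mol too high. The path started from a single initial conformer.

What does the saddle point look like? The charges and the Wiberg bond orders were computed with GFN2-xTB. There we read O9-C8 with a bond order of 0.26 in the transition state, C8-Br4 with a bond order of 0.51 and O9-C6 with a bond order of 1.29.

Next comes the charge on the two partners. The substrate has given up charge at the transition state, and the fluorobenzyl bromide has taken up charge at the saddle point.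

Now the distances, beginning with the bond to bromine. On the reactant side we find a C8-Br4 separation of 1.98 Å at the reactant end of the path. The saddle point has C8-Br4 of length 2.41 Å at the saddle, and the guess of 2.30 Å for C8-Br4 came out 0.11 Å too short.

The bond to oxygen remains. The computed product has O9-C8 at 1.44 Å at the product end of the path. At the transition state we find an O9-C8 length of 2.13 Å in the transition state, and the guess of 2.05 Å for O9-C8 was 0.08 Å too short. The potential mimics ωB97M-V in def2-TZVPD.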